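On the ring of `[CH2:4]=[CH:11][CH2:1][O:12][c:3]1[cH:13][cH:9][c:7](-c2cccc(Cl)c2)[cH:10][cH:2]1`, C3 carries the ether oxygen O12. O12 in turn carries an allyl group: its methylene end C1 is bonded to O12, and C1 runs through C11 to the terminal alkene carbon C4. C13 stands next to C3 and carries a hydrogen. C7 stands para to C3 and carries the chlorophenyl group, C9 lies between C7 and C13, and C2 and C10 close the ring on the other side.

Which bonds have to change on the way to `[CH2:1]=[CH:11][CH2:4][C@H:13]1[CH:9]=[C:7](c2cccc(Cl)c2)[CH:10]=[CH:2][C:3]1=[O:12]`? In that product C4 is bonded to C13. C13-C4 forms and O12-C1 breaks. C3-O12 rises to a double bond, which makes C3 a carbonyl carbon. C1-C11 rises to a double bond and C11-C4 drops to a single bond. In the ring, C13-C3 and C13-C9 drop to single bonds, while C9-C7 and C10-C2 rise to double bonds. The ring at the transition state holds six atoms, O12, C3, C13, C4, C11 and C1, in a chair, and C13-C9, C9-C7 and C10-C2 lie outside it.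

What should one expect from these structures? The forecaster reasoned that a pericyclic shift would pass through a single transition state with no intermediate. It argued that the weak, polar carbon-oxygen bond would let O12-C1 stretch ahead of the forming C13-C4, with partial negative charge on the aryl oxygen and partial positive character on the allyl fragment. The forecaster judged that the cost of dearomatizing the ring would put the transition state at a central position. The forecaster assumed that simple allyl phenyl ethers would give the scale of the barrier, and that the chlorophenyl group on C7 would barely alter it.

What does the calculation say? Two conventions come first. Energies are given in electronic energy at B3LYP-D3(BJ)/def2-SVP in the gas phase, unless something else is named, and a barrier is counted from the minimum at the reactant end of the path. Bond orders are Wiberg bond orders in the IAO basis.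

How many stages does the path have? The blind forecast that the path would run in one stage holds: the path runs in one stage.

What do the two central bonds look like on the climb? The atoms to look at are C13 and C4, where the new bond is to form, and O12 and C1, where the old bond is to go. On the climb, 26% into the stretch of the path in which the bonds change, the electronic energy at B3LYP-D3(BJ)/def2-SVP in the gas phase stands at 26.5 kcal/mol above the minimum at the reactant end of the path; C13-C4 is 2.47 Å long (bond order 0.12), O12-C1 is 1.81 Å long (0.64).

Where does the transition state lie, and what do the same two bonds look like there? The transition state comes at 54% of the stretch of the path in which the bonds change. 54% into the stretch of the path in which the bonds change, the electronic energy at B3LYP-D3(BJ)/def2-SVP in the gas phase stands at 34.1 kcal/mol above the minimum at the reactant end of the path; C13-C4 is 2.21 Å long (bond order 0.36), O12-C1 is 2.15 Å long (0.28). The blind forecast that the transition state would be central holds: judged by how far the bond changes have come, the transition state is central.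

Do the two bonds change together or one after the other? O12-C1 is half changed at 39% of the stretch of the path in which the bonds change, while C13-C4 is half changed at 62% of that stretch. The blind forecast that O12-C1 would change before C13-C4 along the path holds: along the path C13-C4 lags behind O12-C1.

How high is the pass? The calculation gives a 34.1 kcal/mol barrier in electronic energy above the minimum at the reactant end of the path at B3LYP-D3(BJ)/def2-SVP in the gas phase. Beside it stands a 40.1 kcal/mol barrier in electronic energy above the minimum at the reactant end of the path at ωB97M-V/def2-TZVP//B3LYP-D3(BJ)/def2-SVP in the gas phase. The blind forecast of 31.0 kcal/mol for the barrier in electronic energy above the minimum at the reactant end of the path at B3LYP-D3(BJ)/def2-SVP in the gas phase lies 3.1 kcal/mol under the calculated value.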